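Let us start with what the forecaster could see and what was hidden. Visible were the two drawings, `N[C:6](=[O:8])[N:2]1[CH2:7][CH2:4]1` going to `N[C:6]1=[N+:2]([CH2-:4])[CH2:7][O:8]1`, the list of bonds that change, and the method. Hidden was every number of the calculation.

We read the drawings ourselves. In the reactant N2 sits in a three-membered ring with C7 and C4, and it carries the carbonyl carbon C6, which bears O8 and an amino group. In the product O8-C7 forms and C7-C4 breaks. That closes a four-membered ring of C6, N2, C7 and O8 with their links, and C4 is left outside it as a methylene group on N2. As drawn, C4 has a formal negative charge and N2 a formal positive one.

Now the forecast. The forecaster reasoned, mistakenly, that nothing in the structure would support the negative charge on C4, which in this azomethine ylide is in fact supported by the adjacent iminium group. It reasoned that separating charge with no medium around should be costly, so the step should run strongly uphill. From that the forecaster concluded that the transition state should look like the product. It expected the carbon-carbon bond to be stretched beyond a normal single bond there, and it expected the oxygen to be already close to C7, since the oxygen should make up for the bond being lost. The forecaster thought that the amino group might help a little, but that it could not offset the cost of the carbanion. For the barrier it guessed a very large value.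

Then we turn to the geometry of the saddle point. The reacting atoms form a ring of five atoms there, and the calculation gives 1.72 Å for O8-C7 and 2.48 Å for C7-C4 at the transition state. For scale, the calculation has C7-C4 at 1.50 Å at the reactant end of the path, and O8-C7 at 1.42 Å at the product end of the path. The stationary point carries a single imaginary frequency of 544i cm-1, and of the stretching of the two forming and breaking bonds in the imaginary mode, O8-C7 makes up 79%.

How far have the bonds changed at that point? A word on terms: by bond order is meant the Wiberg bond order in the IAO basis, by charge the IAO charge, at B3LYP-D3(BJ)/def2-SVP. The calculation gives O8-C7 with a bond order of 0.65 at the transition state and C7-C4 with a bond order of 0.25. Averaged over the pair, the two forming and breaking bonds have made 71% of their change in bond order on average. The charge on the departing methylene is the next thing to ask about. The calculation starts with C4 with a charge of -0.16 e at the reactant end of the path. At the saddle point it finds C4 with a charge of -0.63 e at the transition state, next to C7 with a charge of 0.05 e.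

Now we need energies, and the convention goes on the board: unless something else is named, an energy here is an electronic energy at M06-2X/def2-TZVP on geometries from B3LYP-D3(BJ)/def2-SVP in the gas phase, and a barrier is counted from the minimum at the reactant end of the path. For the climb the calculation gives a barrier of 87.6 kcal/mol in electronic energy above the minimum at the reactant end of the path at M06-2X/def2-TZVP//B3LYP-D3(BJ)/def2-SVP in the gas phase. For the whole step it gives a reaction energy of 75.4 kcal/mol in electronic energy between the minima at the two ends of the path at M06-2X/def2-TZVP//B3LYP-D3(BJ)/def2-SVP in the gas phase.

We go through the guesses one by one. On the place of the saddle point along the path: the blind forecast that the transition state would be late holds: this is a late transition state. On the new bond to oxygen: the blind forecast of 1.90 Å for O8-C7 at the transition state came out 0.18 Å too long. On the ring bond that opens: the forecast of 2.10 Å for C7-C4 came out 0.38 Å too short. On the height of the climb: the blind forecast of 70.0 kcal/mol for the barrier in electronic energy above the minimum at the reactant end of the path at M06-2X/def2-TZVP//B3LYP-D3(BJ)/def2-SVP in the gas phase came out 17.6 kcal/mol too low.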